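`C=C[N:3]=[N+:5]=[N-:1].C/[CH:6]=[CH:4]/C`

Study notes, azide plus alkene. Two bonds have to be made: N3-C6 and N1-C4. Nothing has to break outright in the drawing. N3-N5 drops to a single bond, and C6-C4 drops to a single bond.

Written out, the step is `C=C[N:3]=[N+:5]=[N-:1].C/[CH:6]=[CH:4]/C>>C=C[N:3]1[N:5]=[N:1][C@@H:4](C)[C@@H:6]1C`.

The step drawn here, read from left to right, is a 1,3-dipolar cycloaddition of an azide to an alkene.

Reading the left side: the azide is the chain N3, N5, N1, with the plus charge drawn on N5 and the minus charge on N1, and N3 carries the vinyl group. The other partner holds the double bond C6-C4, with one methyl group on C6 and one on C4, drawn trans. On the right side, N3 is bonded to N5 and C6, N5 is doubly bonded to N1, N1 is bonded to C4, and C4 is bonded to C6. The drawn product is a five-membered ring of those atoms, with the vinyl group still on N3 and a methyl group on each ring carbon. C4 and C6 each keep their hydrogen, so no atom is lost: the product holds every atom of both partners. N5 stays in the middle of the chain and takes part in neither new bond. Note to self: N3 is the nitrogen with the vinyl group, N1 is the terminal nitrogen, and C6 is the carbon that ends up on N3.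

Conventions for the rest of these notes: here the level is B3LYP-D3(BJ)/def2-SVP in the gas phase, energies are told in electronic energy and a barrier is measured from the complex of the two partners, save where something else is named; the bond orders are of Wiberg's kind, in the IAO basis.

Now along the path. The pairs to watch are N3 with C6 and N1 with C4: once 3% of the stretch of the path in which the bonds change lies behind, the electronic energy at B3LYP-D3(BJ)/def2-SVP in the gas phase has come to 10.5 kcal/mol above the complex of the two partners; N3-C6 measures 2.54 Å (bond order 0.05), N1-C4 measures 2.60 Å (0.06).

Where does the transition state lie? The transition state lies at 42% of the stretch of the path in which the bonds change.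

How high does it stand? In the calculation the step has an 18.7 kcal/mol barrier above the complex of the two partners, in electronic energy at B3LYP-D3(BJ)/def2-SVP in the gas phase. Beside that goes a 24.4 kcal/mol barrier above the complex of the two partners, in electronic energy at ωB97M-V/def2-TZVP//B3LYP-D3(BJ)/def2-SVP in the gas phase.

How far have N3-C6 and N1-C4 come at that point? At the transition state the two forming bonds stand, on average, at 34% of their change in bond order; under 40% counts as early and over 60% as late, so it is early; the per cent of the stretch measures something else, the place on the way.

Along the path the bonds change in one stage.

The same two bonds, N3-C6 and N1-C4, again: once 49% of the stretch of the path in which the bonds change lies behind, the electronic energy at B3LYP-D3(BJ)/def2-SVP in the gas phase has come to 18.4 kcal/mol above the complex of the two partners; N3-C6 measures 2.14 Å (bond order 0.36), N1-C4 measures 2.05 Å (0.45).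

The point at 49% of that stretch is not the path's end: its energy stands 42.3 kcal/mol above the minimum at the product end of the path.

For the step as a whole, the calculation has a -23.9 kcal/mol reaction energy between the minima at the two ends of the path, in electronic energy at B3LYP-D3(BJ)/def2-SVP in the gas phase.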